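`C(F)(/C=[CH:1]/[C:5]([N:2]1[CH2:3]CN([C@@H]([CH2:4]1)C(NCc1cccs1)=O)c1cc(Cl)c(cc1)Cl)=[O:6])(F)F`

At the centre sits a piperazine ring. One of its nitrogens carries a dichlorophenyl ring directly, and the ring carbon beside that nitrogen carries a carboxamide, whose nitrogen leads through a methylene to a thiophene. The other ring nitrogen, N2, lies between the ring methylenes C3 and C4 and bears an acyl group: C5 holds O6 and the vinyl carbon C1, and the vinyl chain ends in a trifluoromethyl group. Here is the molecule: `C(F)(/C=[CH:1]/[C:5]([N:2]1[CH2:3]CN([C@@H]([CH2:4]1)C(NCc1cccs1)=O)c1cc(Cl)c(cc1)Cl)=[O:6])(F)F` Now look at C5-N2, the bond joining that acyl group to the ring. What happens here is a rotation about the bond from carbon to nitrogen of a tertiary amide. Which neighbours trade places? The side of O6 is held by C4 in the form it leaves and by C3 in the form it reaches. Where do the figures come from? The source of the energies and coordinates is OrbMol v2 (a neural network potential).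

Seeing only the drawing, the forecaster reasoned that the turn had to break the overlap of the nitrogen lone pair with the carbonyl, in an ordinary dialkyl amide with N2 flanked by two methylene groups. It judged that the vinyl group competed for the carbonyl through conjugation, which pointed to a lower barrier, but that the trifluoromethyl group made the carbonyl pull harder on nitrogen and largely cancelled that effect. It thought the gas phase offered nothing to stabilise the polar amide, which put the barrier a little under the usual figure. At the top it pictured the lone pair roughly perpendicular to the carbonyl plane (a mistake, as a lone pair turned out of conjugation lies roughly in that plane), with nitrogen pyramidal and C5-N2 taking on single-bond length. For the ends it saw remote rotamers with alike local surroundings, but it gave the form it leaves a small edge, as the carboxamide hydrogen could approach O6 there, while turning O6 away pushed the vinyl group toward the crowded side.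

Turn now to what the calculation found. Gas-phase electronic energy is meant, measured from the starting minimum. It finds a saddle point 15.6 kcal/mol above the start. The path started from a single starting conformer. The guess of 15.5 kcal/mol for the barrier proved 0.1 kcal/mol too low. How far apart do the two ends lie? The end lies 1.3 kcal/mol above the start. That leaves 14.3 kcal/mol for the reverse step. On the end minus the start the forecaster gave 0.6 kcal/mol, which is 0.7 kcal/mol too low. And what stands behind these figures? The potential was trained to match ωB97M-V in def2-TZVPD. What does the axis do? C5-N2 measures 1.44 Å at the saddle point, against 1.36 Å in the form it leaves and 1.36 Å in the form it reaches. Did the forecaster place it well? For the axis at the saddle point the guess, 1.44 Å, equals what was computed. Follow the atoms around the axis next. The dihedral angle O6-C5-N2-C4 runs from about -5° in the form it leaves to 62° at the transition state and to about 165° in the form it reaches. At the saddle point the torsion O6-C5-N2-C3 comes to -63°; it is about 170° in the form it leaves and about 0° in the form it reaches. At the transition state both groups on N2 lean toward O6, one on each face of the carbonyl plane. What happens at nitrogen? At the saddle point the total of the bond angles around N2 comes to about 335°; it is 360° in the form it leaves and 358° in the form it reaches. And the bonds on the carbonyl carbon? C5-O6 reads 1.20 Å in the transition state, against 1.22 Å in the form it leaves and 1.22 Å in the form it reaches. C5-C1 is 1.49 Å at the saddle, against 1.50 Å in the form it leaves and 1.50 Å in the form it reaches. Does anything else move? A turn about C5-C1 comes with the motion. What was left out? Only one of the two paths over the top was calculated.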